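`C/[CH:1]=[N+:3](/C)[O-:5].c1cc(C[C:2]#[CH:9])co1>>C[C@H:1]1[N:3](C)[O:5][CH:9]=[C:2]1Cc1ccoc1`

`C/[CH:1]=[N+:3](/C)[O-:5].FC[C:2]#[CH:9]>>C[C@H:1]1[N:3](C)[O:5][CH:9]=[C:2]1CF`

One class holds both reactions shown: taken from left to right as drawn, either one is a 1,3-dipolar cycloaddition of a nitrone to an alkyne.

The nitrone is the same in both reactions: C1 carries a methyl group and a hydrogen and is double-bonded to N3, N3 carries a methyl group and the positive charge, and O5 on N3 carries the negative charge. Its partner on the left-hand side is a terminal alkyne, with a hydrogen on C9 and a substituted methylene carbon on C2. In the 3-furyl member that alkyne is `[CH:9]#[C:2]Cc1ccoc1`, and in the fluoro member it is `[CH:9]#[C:2]CF`. On the right-hand side of each reaction stands one molecule, built on a five-membered ring of C1, N3, O5, C9 and C2. It has two bonds that the left-hand side lacks: C1-C2 and O5-C9. C1-N3 drops to a single bond, the triple bond C2-C9 is now a double bond, and the charges on N3 and O5 are gone. The one group that changes hangs on the methylene carbon: the 3-furyl group in the 3-furyl member, a fluorine atom in the fluoro member. On both sides that methylene carbon is bonded to C2, so the group stands one carbon away from C2.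

A reaction energy is, for both members, the difference between the separate, relaxed molecules of the two sides, left-hand side subtracted from right-hand side; lower means more negative or less positive, and a lower member is named only where the two differ by more than 1.0 kcal/mol; at neither level is a structure relaxed again: reactants and products stand as optimised at B3LYP-D3(BJ)/def2-SVP; gas phase and electronic energy are common to the four reaction energies.

Taken at B3LYP-D3(BJ)/def2-SVP, the reaction energy is -49.3 kcal/mol in the 3-furyl member's case and -51.7 kcal/mol in the fluoro member's; the two differ by 2.4 kcal/mol, with the fluoro member the lower.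

The 3-furyl member's reaction energy at B3LYP-D3(BJ)/def2-TZVP amounts to -41.4 kcal/mol, the fluoro member's to -43.5 kcal/mol; the fluoro member's reaction energy is the lower of the two, by 2.1 kcal/mol.

The fluoro member's reaction energy less the 3-furyl member's equals the energy of an exchange on paper, in which the fluoro member's reaction runs forwards and the 3-furyl member's backwards.

On going from B3LYP-D3(BJ)/def2-SVP to B3LYP-D3(BJ)/def2-TZVP the reaction energy of the 3-furyl member shifts by +7.9 kcal/mol, the one of the fluoro member by +8.2 kcal/mol; that takes the difference from -2.4 kcal/mol to -2.1 kcal/mol: a change of 0.3 kcal/mol.

For this class the count runs over 482 pairs, which draw on 461 reactions: a reaction energy shifts by 7.5 kcal/mol in the median, a difference by 0.6 kcal/mol (sizes only); eight in ten differences change by 1.1 kcal/mol at most; ranking is possible at B3LYP-D3(BJ)/def2-SVP for 315 pairs: at B3LYP-D3(BJ)/def2-TZVP the ranking comes out the same in 285, opposite in none, too close to call in 30; this pair is one of the pairs counted for the class.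

For one more pair from the class, take the difference as it stands at B3LYP-D3(BJ)/def2-SVP and use that value at B3LYP-D3(BJ)/def2-TZVP: eight pairs out of ten stay within 1.1 kcal/mol; the ranking is kept in 285 of 315 ranked pairs; one reaction energy alone shifts by 7.5 kcal/mol in the median, at least double the 0.6 kcal/mol of a difference; the 1.1 kcal/mol reflects how the differences scatter, not how accurate either level is.

For this pair the rule is off by 0.3 kcal/mol, a miss within the 1.1 kcal/mol that covers eight pairs in ten; at B3LYP-D3(BJ)/def2-SVP as at B3LYP-D3(BJ)/def2-TZVP, the lower reaction energy belongs to the fluoro member.

How often such an estimate holds was counted on some computed cases of the class; for further cases it may hold less often.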